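`Cl[C:6]([CH2:9][O:4][CH:8]=[CH2:2])=[CH2:1]`

Student: if I swap the chloro group on C6 for a methoxy group, what happens to the barrier of this rearrangement, and how far have the bonds come at the transition state?

Start with the drawn structures. The chloro member is `Cl[C:6]([CH2:9][O:4][CH:8]=[CH2:2])=[CH2:1]` and the methoxy member is `CO[C:6]([CH2:9][O:4][CH:8]=[CH2:2])=[CH2:1]`. Six atoms take part, closing a ring of six at a boat-shaped transition state. C2-C1 forms and O4-C9 breaks. The varied group stands on C6, the middle carbon of the allyl part. C6 itself gains or loses no neighbour, but it is joined directly to C1 and to C9, the two atoms that do.

What would one expect from that position? The forecaster pictured the allyl part as partly detached from oxygen and somewhat positive at the transition state. It reasoned that a group on the middle carbon could do little to steady that charge. The forecaster argued that the methoxy group should be strongly conjugated with the double bond of the reactant, and that this conjugation would be given up on the way without repayment. The chloro group was thought to conjugate more weakly, so that it would give up less. Its inductive pull was expected to count for little. The chloro member should therefore cross with the lower barrier, by a small but clear margin.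

Now the energies, and a word on how they are counted: barriers are counted from the reactant at its lowest located minimum; unless something else is named they are given in electronic energy, in the gas phase, at M06-2X/def2-TZVP//B3LYP-D3(BJ)/def2-SVP. At this level of theory, the barrier of the chloro member lies 3.6 kcal/mol below that of the methoxy member. On the order of the two barriers, the forecast that the chloro member would have the lower barrier holds: the barrier for the methoxy member, 41.5 kcal/mol, is higher than that for the chloro member, 37.9 kcal/mol. On the size of the gap, the forecast of 1.5 kcal/mol for the gap by which the chloro member would lie below the other came out 2.1 kcal/mol too small.

Next, each transition state. A note on the measure: the bond orders are of Wiberg's kind, in the IAO basis, at B3LYP-D3(BJ)/def2-SVP. C9 and C1 both flank the varied group. Taking the bonds one at a time and then their mean, the calculation gives that the two members are about the same in the mean share of their change in bond order that the two forming and breaking bonds have made, the share of its change in bond order that C2-C1 has made and the share of its change in bond order that O4-C9 has made, all at the transition state. Within the methoxy member, at the transition state of the methoxy member, C2-C1 is less advanced than O4-C9. As for the place along the path, the transition state is central in both members. How evenly do the six bonds change? At this level, the synchronicity at the transition state of the chloro member, 0.76, is larger than that at the transition state of the methoxy member, 0.68. Finally, where the step ends: the calculation gives that the reaction energy in electronic energy between the separate, relaxed molecules of the two sides at M06-2X/def2-TZVP//B3LYP-D3(BJ)/def2-SVP in the gas phase for the methoxy member, -16.5 kcal/mol, and that for the chloro member, -16.1 kcal/mol, are about the same.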